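`C[C:6](=[O:8])[N-:5][N+:1]#[C:9]c1ccc(OC(F)(F)F)cc1`

The bonds to account for are C9-O8, N5-C6, C6-O8 and C9-N1, in the reaction `C[C:6](=[O:8])[N-:5][N+:1]#[C:9]c1ccc(OC(F)(F)F)cc1>>C[c:6]1[o:8][c:9](-c2ccc(OC(F)(F)F)cc2)[n:1][n:5]1`. As drawn, from left to right, this step is a ring closure of an N-acyl nitrile imine to a 1,3,4-oxadiazole. C9-O8 is the one new bond on the product side, and no bond between labelled atoms is gone. In the reactant, O8 is bound to C6 alone, while C9 has two neighbours: N1 and a carbon of the phenyl ring. In the product, C9 has three neighbours, with O8 as the new one. The acyl group on N5 is an acetyl group, with C6 as its carbonyl carbon and O8 as its oxygen. C6 bears a methyl group, a double bond to O8 and a single bond to N5. N5 carries a formal negative charge and N1 a formal positive charge, and N1 is joined to C9 by a triple bond. The phenyl ring on C9 has a trifluoromethoxy group at the para position; the oxygen of that group is unlabelled and is a different atom from O8. The product carries no formal charge on any atom, and its five-membered ring runs through O8, C9, N1, N5 and C6. In a Kekulé drawing of that ring, N5-C6 rises to a double bond and C6-O8 drops to a single bond. C9-N1, a triple bond in the reactant, is drawn there as a double bond. The energies are electronic, in the gas phase; by reaction energy is meant the difference between the reactant and the product, each at its lowest located minimum; the two levels differ in how the energy is computed, not in the structures: the geometries are those of B3LYP-D3(BJ)/def2-SVP. The reaction energy of this step is -33.7 kcal/mol at B3LYP-D3(BJ)/def2-SVP, -42.7 kcal/mol at ωB97M-V/def2-TZVP: the reaction energy shifts by -9.0 kcal/mol. In this class, with 134 steps counted, the median shift is -8.9 kcal/mol and eight of ten fall between -9.7 kcal/mol and -8.1 kcal/mol; among those counted, this step lies inside that span. With a further step of this class in hand, the estimate of the reaction energy at ωB97M-V/def2-TZVP is the value at B3LYP-D3(BJ)/def2-SVP less 8.9 kcal/mol, allowing 0.8 kcal/mol, that span's farthest reach from its median; the margin tells how well the one level can stand in for the other in this class, not how accurate either is. Applied to this step, the rule turns -33.7 kcal/mol into -42.6 kcal/mol (less 8.9 kcal/mol); at ωB97M-V/def2-TZVP the calculation gives -42.7 kcal/mol; the two values lie 0.1 kcal/mol apart, inside the margin.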